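`Cl[C:2]#[N+:3][N-:8]c1ccccc1.C[C:6]#[C:7]CO`

At the transition state the reacting atoms form a ring of five atoms: C2, N3, N8, C6 and C7. I write the step out: `Cl[C:2]#[N+:3][N-:8]c1ccccc1.C[C:6]#[C:7]CO>>C[c:6]1[n:8](-c2ccccc2)[n:3][c:2](Cl)[c:7]1CO`. The step drawn here, read from left to right, is a 1,3-dipolar cycloaddition of a nitrile imine to an alkyne.

I read the left side. C2 carries the chlorine and has a triple bond to N3. N3 bears the positive charge and is joined to N8. N8 bears the negative charge and the phenyl group. In the other molecule, C6 holds the methyl group, C7 holds the hydroxymethyl group, and a triple bond joins them. Two bonds form: C2-C7 and N8-C6. The product has a five-membered ring, with the chlorine on C2, the hydroxymethyl group on C7, the methyl group on C6 and the phenyl group on N8.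

What is open? How high is the saddle point? Which number do I mean when I say "the barrier"? How far does that number move when I change the kind of energy?

I need a convention before I go on. Unless something else is named, an energy here is an electronic energy at ωB97M-V/def2-TZVP on geometries from B3LYP-D3(BJ)/def2-SVP in the gas phase, and a barrier is counted from the separated molecules. For this step the calculation gives a barrier of 5.0 kcal/mol in electronic energy above the separated molecules at ωB97M-V/def2-TZVP//B3LYP-D3(BJ)/def2-SVP in the gas phase. That is my reference, and I hold on to it. Every number that comes now belongs to the same saddle point.

I go one kind of energy at a time. The zero-point term comes next. I write down a barrier of 5.8 kcal/mol in electronic energy with zero-point energy above the separated molecules at ωB97M-V/def2-TZVP//B3LYP-D3(BJ)/def2-SVP in the gas phase. Enthalpy is my next stop. There I arrive at a barrier of 5.4 kcal/mol in enthalpy above the separated molecules at ωB97M-V/def2-TZVP//B3LYP-D3(BJ)/def2-SVP in the gas phase.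

Now I turn to free energy. The free energy of activation is the free energy of the saddle point minus that of the separated molecules, at a chosen temperature and standard state. The harmonic form yields a barrier of 19.3 kcal/mol in free energy (harmonic, 1 atm) above the separated molecules at ωB97M-V/def2-TZVP//B3LYP-D3(BJ)/def2-SVP in the gas phase. I check the same move on the geometry level. Going from electronic energy to free energy (harmonic, 1 atm) at B3LYP-D3(BJ)/def2-SVP in the gas phase raises the barrier, counted from the separated molecules, by 14.3 kcal/mol.

The low modes get their own treatment next. That treatment yields a barrier of 19.6 kcal/mol in free energy (low modes after Grimme, 1 atm) above the separated molecules at ωB97M-V/def2-TZVP//B3LYP-D3(BJ)/def2-SVP in the gas phase. The standard state is the remaining choice. In the harmonic form, the new standard state brings a barrier of 17.4 kcal/mol in free energy (harmonic, 1 M) above the separated molecules at ωB97M-V/def2-TZVP//B3LYP-D3(BJ)/def2-SVP in the gas phase. With the low modes treated as before, I land on a barrier of 17.7 kcal/mol in free energy (low modes after Grimme, 1 M) above the separated molecules at ωB97M-V/def2-TZVP//B3LYP-D3(BJ)/def2-SVP in the gas phase.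

Now I follow the step to its end. The path has a -110.9 kcal/mol reaction energy in electronic energy between the minima at the two ends of the path at ωB97M-V/def2-TZVP//B3LYP-D3(BJ)/def2-SVP in the gas phase. It also has a -105.9 kcal/mol reaction energy in electronic energy between the minima at the two ends of the path at B3LYP-D3(BJ)/def2-SVP in the gas phase.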